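Notes to self on one diazo step, kept for calibration. What the forecaster could see: the two structures, the bonds that change, the level, the medium and what was asked. What it could not see: any number of the calculation, so no energy, no length and no bond order. The step as drawn, with labels on the reacting atoms, is `CC[C:6](C)=[N+:8]=[N-:3].FC[C:5]#[CH:1]>>CC[C@:6]1(C)[N:8]=[N:3][C:5](CF)=[CH:1]1`. The step drawn here, read from left to right, is a 1,3-dipolar cycloaddition of a diazo compound to an alkyne. Partner A is `CC[C:6](C)=[N+:8]=[N-:3]`, which bears N3, C6 and N8, and partner B is `[CH:1]#[C:5]CF`, which bears C1 and C5.

Reading the drawing before anything else. C6 carries an ethyl and a methyl group and is double-bonded to N8, which is double-bonded to the terminal N3. N8 has the formal plus charge and N3 the formal minus charge. In the other molecule C1 is the terminal alkyne carbon with its hydrogen, and C5 carries the fluoromethyl group. Two bonds form: C6-C1 and N3-C5. In the drawn product C6, N8, N3, C5 and C1 make a ring of five atoms. C6-N8 drops to a single bond, and C1-C5 is drawn double where the alkyne had a triple bond. C6 ends up bonded to its ethyl group, its methyl group, N8 and C1.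

Now the reasoning from the structures alone. The forecaster reasoned that the two alkyl groups on C6 would make the diazo compound a nucleophilic dipole. It reasoned that C6 would be the more nucleophilic end of that dipole. The fluoromethyl group was thought to lower the empty orbital of the alkyne slightly. The forecaster argued that the alkyl groups and this mild activation would decide the height of the barrier. It expected C6-C1 to be the shorter of the two forming bonds at the transition state. The forecaster judged that the reaction should be strongly exothermic. It expected both forming bonds to be long at the transition state. It concluded that the transition state would be early. The forecaster guessed one value for the barrier and one length for each forming bond.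

On to the calculation, geometry to begin with. The optimised saddle point has C6-C1 measuring 2.22 Å at the transition state. The forecast of 2.25 Å for C6-C1 turned out 0.03 Å too long, which counts as a hit. The nitrogen-carbon contact in the same structure comes out as N3-C5 measuring 2.43 Å. The forecast of 2.55 Å for N3-C5 turned out 0.12 Å too long, which counts as a hit. At the far end the ring is closed, with C6-C1 measuring 1.50 Å at the product end of the path and N3-C5 measuring 1.43 Å.

Now the bonding: bond orders are Wiberg bond orders in the IAO basis, at B3LYP-D3(BJ)/def2-SVP. The saddle point carries a C6-C1 bond order of 0.29 at the transition state and an N3-C5 bond order of 0.20. Of the bonds already present in the partners, it has a C6-N8 bond order of 1.29, a C1-C5 bond order of 2.57 and an N8-N3 bond order of 2.28. As for the course of the path, the path has a single stage; along the path C6-C1 changes before N3-C5. In terms of progress, C6-C1 has made 28% of its change in bond order at the transition state, and N3-C5 has made 18% of its change in bond order. On average the two forming bonds stand at 23% of their change in bond order. The blind forecast that the transition state would be early holds: this is an early transition state.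

Energies last. Unless the sentence names something else, read every energy as electronic energy at ωB97X-D/def2-TZVP on geometries from B3LYP-D3(BJ)/def2-SVP in the gas phase and every barrier as measured from the complex of the two partners. Looking across the frontier orbitals of the two partners, the gap from the HOMO of partner B to the LUMO of partner A at B3LYP-D3(BJ)/def2-SVP, 6.7 eV, is larger than the gap from the HOMO of partner A to the LUMO of partner B at B3LYP-D3(BJ)/def2-SVP, 5.5 eV. Over the whole path the calculation has a -56.5 kcal/mol reaction energy at ωB97X-D/def2-TZVP//B3LYP-D3(BJ)/def2-SVP in the gas phase, in electronic energy, between the minima at the two ends of the path. Split into the cost of deforming each partner and the attraction between them, the 13.3 kcal/mol of electronic energy to distort partner A, the 7.1 kcal/mol of electronic energy to distort partner B and the electronic interaction energy of -15.7 kcal/mol between them add up to the barrier of 4.7 kcal/mol in electronic energy above the separated molecules at B3LYP-D3(BJ)/def2-SVP in the gas phase. For the step itself, the computed climb is a barrier of 13.8 kcal/mol at ωB97X-D/def2-TZVP//B3LYP-D3(BJ)/def2-SVP in the gas phase, in electronic energy, above the complex of the two partners. The blind forecast of 14.0 kcal/mol for the barrier in electronic energy above the complex of the two partners at ωB97X-D/def2-TZVP//B3LYP-D3(BJ)/def2-SVP in the gas phase turned out 0.2 kcal/mol too high, which counts as a hit.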